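Which groups sit at the reacting atoms of `C1C[C:3](=[O+:5][O-:9])C1.FC(F)(F)CC[SH:4]>>FC(F)(F)CC[S:4][C:3]1([O:5][OH:9])CCC1`?

The step drawn here, read from left to right, is an addition of the S-H bond of a single thiol molecule across a carbonyl oxide, computed in the gas phase.

What does the left side hold at carbon? The first molecule is `[O-:9][O+:5]=[C:3]1CCC1`. C3 is a member of a four-membered carbon ring, with a methylene group on either side of it in the ring. Its double bond goes to O5, which carries a formal positive charge, and O5 is bonded to the terminal O9, which carries a formal negative charge.

What does the second molecule bring? The thiol `FC(F)(F)CC[SH:4]` has S4 bonded to H4 and to a methylene group. A second methylene group links that one to a trifluoromethyl group at the end of the chain.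

What stands on the right? There is one molecule, `[OH:9][O:5][C:3]1([S:4]CCC(F)(F)F)CCC1`. C3 bears S4 and O5 beside its two ring neighbours. S4 is a thioether sulfur that joins C3 to the fluorinated chain, and O5, O9 and H4 make up a hydroperoxide group. The drawing has no formal charge on any atom.

Which bonds are new, and which are gone? C3-S4 is a new bond, and O9-H4 is a new bond. S4-H4 breaks, with H4 passing from S4 to O9. C3-O5 drops to a single bond.

The geometries come from B3LYP-D3(BJ)/def2-SVP and stay the same at both levels; all energies are electronic energies in the gas phase; reaction energies are differences between the separate, relaxed molecules of the two sides.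

For this step the calculation gives a reaction energy of -49.6 kcal/mol at B3LYP-D3(BJ)/def2-SVP and of -43.6 kcal/mol at B3LYP-D3(BJ)/def2-TZVP, a shift of +6.0 kcal/mol.

In this class, with 92 steps counted, the median shift is +6.0 kcal/mol, with eight of ten between +5.2 kcal/mol and +7.4 kcal/mol; this step, one of those counted, lies inside that span.

For a further step in this class, add 6.0 kcal/mol to its reaction energy at B3LYP-D3(BJ)/def2-SVP to estimate the one at B3LYP-D3(BJ)/def2-TZVP, give or take 1.4 kcal/mol, that span's farthest reach from its median; such a margin covers the move from one level to the other and says nothing of the error left at the second.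

Worked on this step, -49.6 kcal/mol plus 6.0 kcal/mol makes -43.6 kcal/mol: the value at B3LYP-D3(BJ)/def2-TZVP, to the tenth; without the median shift the two values lie 6.0 kcal/mol apart.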